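`O=[C:1]1[CH2:9][C@:6](c2ccccc2)(c2ccccc2F)[O:4]1>>O=[C:1]=[O:4].Fc1ccccc1[C:6](c1ccccc1)=[CH2:9]`

`O=[C:1]1[CH2:9][C@:6](c2ccccc2)(C2CCC2)[O:4]1>>O=[C:1]=[O:4].c1ccc([C:6](C2CCC2)=[CH2:9])cc1`

Read from left to right, both reactions drawn here are of one class: each is a loss of carbon dioxide from a beta-lactone ([2+2] cycloreversion to an alkene).

The single change between the two structures is one substituent on C6: the 2-fluorophenyl member carries a 2-fluorophenyl group there, and the cyclobutyl member carries a cyclobutyl group. Every other atom is common to both. The 2-fluorophenyl group is a benzene ring with a fluorine on the ring carbon next to the point of attachment. The cyclobutyl group is a saturated ring of four carbons, joined through one of them. Each reactant is built on a four-membered lactone ring. That ring runs from the carbonyl carbon C1 to the methylene carbon C9, on to the quaternary carbon C6, and through the ring oxygen O4 back to C1. C6 also bears a phenyl group in both members. In both reactions two bonds break, C9-C1 and C6-O4, and the ring comes apart into two molecules. C9-C6 rises to a double bond, and O4-C1 rises to a double bond. The changed group therefore stands directly on a reacting atom: C6, the carbon that loses its bond to O4. C1, O4 and the carbonyl oxygen leave as carbon dioxide in both reactions. The other product is an alkene with a methylene end at C9, and its C6 carries the phenyl group and the group that differs between the members.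

The energies in both media rest on the geometries optimised in the gas phase; no lower barrier is named where the two lie within 1.0 kcal/mol; the barriers are given in electronic energy, all of them at B3LYP-D3(BJ)/def2-SVP; both members' barriers are counted from the reactant at its lowest located minimum.

In the gas phase, the 2-fluorophenyl member has a barrier of 29.7 kcal/mol and the cyclobutyl member one of 32.0 kcal/mol: the 2-fluorophenyl member has the lower barrier, by 2.3 kcal/mol.

The barriers in a conductor-like polarizable continuum model of toluene are 26.0 kcal/mol for the 2-fluorophenyl member and 28.7 kcal/mol for the cyclobutyl member, a gap of 2.7 kcal/mol with the 2-fluorophenyl member as the lower.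

The 2-fluorophenyl member's barrier moves by -3.7 kcal/mol from the gas phase to the conductor-like model of toluene, the cyclobutyl member's by -3.3 kcal/mol; taken as the cyclobutyl member's barrier less the 2-fluorophenyl member's, the gap is +2.3 kcal/mol in the gas phase and +2.7 kcal/mol in the conductor-like model of toluene, a move of 0.4 kcal/mol.

With 196 pairs of 106 reactions of this class counted, the median size of a barrier's move is 2.2 kcal/mol, that of a gap's move 0.8 kcal/mol; 1.6 kcal/mol or less is the move of eight gaps in ten; where the gap is called in the gas phase, in 151 pairs, the order holds in the conductor-like model of toluene in 145, turns in none and is too close to call in 6; the count takes in this pair too.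

Where a further pair of the class comes in, the gap in the conductor-like model of toluene is estimated as the gap in the gas phase, plus or minus 1.6 kcal/mol in eight cases of ten; a barrier by itself moves by 2.2 kcal/mol in the median, at least twice as far as a gap (0.8 kcal/mol); these numbers leave aside how near the continuum model comes to the truth.

This pair's gap moves by 0.4 kcal/mol, within the allowance of 1.6 kcal/mol; the 2-fluorophenyl member has the lower barrier in the gas phase and in the conductor-like model of toluene alike: the order holds.

How often such an estimate holds was counted on some computed cases of the class; for further cases it may hold less often.

On the same geometries the more reliable ωB97M-V/def2-TZVP gives gas-phase barriers of 36.8 kcal/mol for the 2-fluorophenyl member and 37.8 kcal/mol for the cyclobutyl member. By those values the two barriers are too close to rank.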